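I start with what is drawn. One partner is `[CH:1]#[N+:2][CH2-:8]`: C1 carries one hydrogen and is triply bonded to N2, which bears the positive charge. C8 is a methylene end with the negative charge, bonded to N2. The other partner is `COB(OC)/[CH:5]=[CH:9]/C`. Its double bond runs between C5 and C9. C5 carries the boron atom with its two methoxy groups. C9 carries a methyl group.

Now the product, `COB(OC)[C@@H:5]1[CH2:8][N:2]=[CH:1][C@H:9]1C`. I trace the ring: C5, C8, N2, C1, C9, back to C5. That is a five-membered ring. So two bonds are new. C1-C9 forms. C8-C5 forms. C9-C5 drops to a single bond, and C1-N2 drops from a triple to a double bond. The boron group and the methyl group end up on neighbouring ring carbons.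

I commit to that bond list and move on to the energies. A convention is needed before any number: energies are given in electronic energy at B3LYP-D3(BJ)/def2-SVP in the gas phase, unless something else is named, and a barrier is counted from the separated molecules. The geometries were optimised at B3LYP-D3(BJ)/def2-SVP, and every further level is a single point on them.

How high is the climb at the geometry's own level? The optimised saddle point stands at a barrier of 1.1 kcal/mol in electronic energy above the separated molecules at B3LYP-D3(BJ)/def2-SVP in the gas phase. And how much energy is set free? The calculation finds a -66.5 kcal/mol reaction energy in electronic energy between the separate, relaxed molecules of the two sides at B3LYP-D3(BJ)/def2-SVP in the gas phase.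

What does the dispersion term do here? I take it away and keep the basis set. That leaves a barrier of 8.9 kcal/mol in electronic energy above the separated molecules at B3LYP/def2-SVP//B3LYP-D3(BJ)/def2-SVP in the gas phase. Put as a shift, at B3LYP-D3(BJ)/def2-SVP, in electronic energy, the D3(BJ) dispersion term lowers the barrier, counted from the separated molecules, by 7.8 kcal/mol. For the whole step I then read a -59.4 kcal/mol reaction energy in electronic energy between the separate, relaxed molecules of the two sides at B3LYP/def2-SVP//B3LYP-D3(BJ)/def2-SVP in the gas phase.

Next level. What does it give for the same saddle point? Computed there is a barrier of 5.2 kcal/mol in electronic energy above the separated molecules at ωB97X-D/def2-TZVP//B3LYP-D3(BJ)/def2-SVP in the gas phase. The step as a whole comes with a -71.7 kcal/mol reaction energy in electronic energy between the separate, relaxed molecules of the two sides at ωB97X-D/def2-TZVP//B3LYP-D3(BJ)/def2-SVP in the gas phase. Which way does the shift go, and by how much? Against the geometry's own level, in electronic energy in the gas phase, the change from B3LYP-D3(BJ)/def2-SVP to ωB97X-D/def2-TZVP//B3LYP-D3(BJ)/def2-SVP raises the barrier, counted from the separated molecules, by 4.1 kcal/mol.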